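Let us begin with what the forecaster could see and what it could not. It saw the two drawn structures, `[H]/N=C(/C)[N@@H+:7]([CH3:9])[O-:2]` and `[H]/N=C(/C)[NH:7][O:2][CH3:9]`, the two bonds that change, and the question. It saw no energy, no length, no frequency. You can read the same things off the drawing yourself. In the reactant, N7 carries a formal positive charge and is bonded to the methyl carbon C9, to a hydrogen, to the amidine carbon and to O2, which carries the formal negative charge. In the product the methyl group sits on oxygen and both formal charges are gone. C9-N7 breaks. C9-O2 forms. N7 and O2 are bonded to each other on both sides of the arrow.

What did the forecaster make of that? The forecaster reasoned that the methyl carbon would have to bridge two atoms that stay joined throughout. It expected a tight arrangement of the three atoms C9, N7 and O2 at the top of the path. The forecaster argued that a methyl shift of this sort should be electronically disfavoured, and that the migrating carbon would have to pass through a crowded, five-coordinate-like geometry. The forecaster thought the amidine group on N7 would offer no help at that stage. The formal charges, it reasoned, would be neutralised only once the shift had gone a good way. The barrier was therefore expected to exceed the cost of an ordinary polar substitution.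

And the geometry? The forecaster judged that relief of the charge separation would pull the transition state toward the reactant side, but that the bridged arrangement would force the two partial bonds toward equal length. Both should be stretched beyond ordinary single bonds, with the breaking bond expected to be the slightly shorter of the two. On the look of the transition state the forecaster concluded that it would be central.

Now to the calculation, starting with the geometry. For reference, the optimised minima have C9-N7 at 1.50 Å at the reactant end of the path and C9-O2 at 1.42 Å at the product end of the path. How long is the new contact at the saddle point? The optimised structure has C9-O2 at 1.88 Å at the transition state. On that distance, the forecast of 1.97 Å for C9-O2 is 0.09 Å longer than the calculated value and counts as a hit. The departing bond comes next: the computed saddle point shows C9-N7 at 1.80 Å. The forecast of 1.93 Å for C9-N7 is 0.13 Å longer than the calculated value and counts as a hit. The structure has a single imaginary frequency of 933i cm-1, and within that mode C9-N7 makes up 56% of the stretching of the two forming and breaking bonds in the imaginary mode, while C9-O2 makes up 44% of the stretching of the two forming and breaking bonds in the imaginary mode.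

How far have the bonds come? A word on definitions is needed here: the bond orders are of Wiberg's kind, in the IAO basis and the charges are IAO charges, at B3LYP-D3(BJ)/def2-SVP. The calculation finds a C9-O2 bond order of 0.39 at the transition state and a C9-N7 bond order of 0.50. Expressed as progress, the two forming and breaking bonds have made 41% of their change in bond order on average. As for where the saddle point lies along the path, the blind forecast that the transition state would be central holds: the transition state is central. You may also like to know the shape of the path: the path has a single stage.

That leaves the energies, and you need the convention for them: barriers are counted from the minimum at the reactant end of the path; unless something else is named they are given in electronic energy, in the gas phase, at ωB97M-V/def2-TZVP//B3LYP-D3(BJ)/def2-SVP. Between the two minima the calculation gives a reaction energy in electronic energy between the minima at the two ends of the path at ωB97M-V/def2-TZVP//B3LYP-D3(BJ)/def2-SVP in the gas phase that comes to -18.9 kcal/mol. How high is the climb? The methyl shift faces a barrier of 57.3 kcal/mol in electronic energy above the minimum at the reactant end of the path at ωB97M-V/def2-TZVP//B3LYP-D3(BJ)/def2-SVP in the gas phase. For the height, the blind forecast of 40.0 kcal/mol for the barrier in electronic energy above the minimum at the reactant end of the path at ωB97M-V/def2-TZVP//B3LYP-D3(BJ)/def2-SVP in the gas phase lies 17.3 kcal/mol under the calculated value.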